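`N#CC[N:3]=[N+:2]=[N-:1].C/[CH:9]=[CH:5]/C1CCCC1`

Notes to self, azide plus alkene. The terminal nitrogen N3 carries a methylene group bearing a cyano group, N2 is the central nitrogen, and N1 is the bare far end. On the alkene, C9 bears a methyl group and C5 bears a cyclopentyl ring. The reaction as drawn: `N#CC[N:3]=[N+:2]=[N-:1].C/[CH:9]=[CH:5]/C1CCCC1>>C[C@H:9]1[N:1]=[N:2][N:3](CC#N)[C@@H:5]1C1CCCC1`

The step drawn here, read from left to right, is a 1,3-dipolar cycloaddition of an azide to an alkene. Two bonds form, N3-C5 and N1-C9. C5-C9 drops to a single bond, and so does N3-N2. The product ring has five atoms: N1, N2, N3, C5 and C9.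

The forecaster reasoned that neither group on the alkene would act as a strong donor or acceptor. The forecaster judged that the frontier orbital match would be poor in both directions. It expected a barrier typical of an azide adding to an unactivated alkene. It reasoned that substitution at both alkene carbons would add to that barrier. It reasoned that the cyano group would take some of that back. The forecaster reasoned that two sigma bonds would replace one carbon-carbon pi bond and roughly one nitrogen-nitrogen pi bond. It expected the ring closure to release energy. It expected the substituents on both alkene carbons to trim that release.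

Now for numbers: unless the sentence names something else, read every energy as electronic energy at ωB97M-V/def2-TZVP on geometries from B3LYP-D3(BJ)/def2-SVP in the gas phase and every barrier as measured from the separated molecules. The calculation gives a barrier of 18.5 kcal/mol at ωB97M-V/def2-TZVP//B3LYP-D3(BJ)/def2-SVP in the gas phase, in electronic energy, above the separated molecules. The blind forecast of 25.0 kcal/mol for the barrier in electronic energy above the separated molecules at ωB97M-V/def2-TZVP//B3LYP-D3(BJ)/def2-SVP in the gas phase came out 6.5 kcal/mol too high.

Next, the kinds of energy for this one saddle point. The vibrational zero point brings us to a barrier of 20.0 kcal/mol at ωB97M-V/def2-TZVP//B3LYP-D3(BJ)/def2-SVP in the gas phase, in electronic energy with zero-point energy, above the separated molecules. Then comes a barrier of 19.2 kcal/mol at ωB97M-V/def2-TZVP//B3LYP-D3(BJ)/def2-SVP in the gas phase, in enthalpy, above the separated molecules. The next entry is a barrier of 34.9 kcal/mol at ωB97M-V/def2-TZVP//B3LYP-D3(BJ)/def2-SVP in the gas phase, in free energy (harmonic, 1 atm), above the separated molecules. The treatment of low modes after Grimme gives each vibration an entropy between that of a harmonic oscillator and that of a free rotor, closer to the rotor the softer the vibration, while zero-point energy and enthalpy stay harmonic. That treatment yields a barrier of 34.7 kcal/mol at ωB97M-V/def2-TZVP//B3LYP-D3(BJ)/def2-SVP in the gas phase, in free energy (low modes after Grimme, 1 atm), above the separated molecules. The standard state comes last, and the harmonic version reads as a barrier of 33.0 kcal/mol at ωB97M-V/def2-TZVP//B3LYP-D3(BJ)/def2-SVP in the gas phase, in free energy (harmonic, 1 M), above the separated molecules. Its partner after Grimme is a barrier of 32.8 kcal/mol at ωB97M-V/def2-TZVP//B3LYP-D3(BJ)/def2-SVP in the gas phase, in free energy (low modes after Grimme, 1 M), above the separated molecules.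

Now the levels, with the geometries left alone. On the geometries optimised at B3LYP-D3(BJ)/def2-SVP, the saddle point's and those of the minima on both sides, the barrier in electronic energy above the separated molecules in the gas phase comes to 11.3 kcal/mol at B3LYP-D3(BJ)/def2-SVP, 15.8 kcal/mol at B3LYP-D3(BJ)/def2-TZVP, 15.5 kcal/mol at M06-2X/6-31G(d), 15.7 kcal/mol at PBE0-D3(BJ)/def2-TZVP and 18.5 kcal/mol at ωB97M-V/def2-TZVP. For the basis set alone, with B3LYP-D3(BJ)/def2-SVP as the reference, B3LYP-D3(BJ)/def2-TZVP//B3LYP-D3(BJ)/def2-SVP gives a barrier, counted from the separated molecules, that is 4.5 kcal/mol higher, in electronic energy in the gas phase. For a change of both functional and basis set, with B3LYP-D3(BJ)/def2-SVP as the reference, M06-2X/6-31G(d)//B3LYP-D3(BJ)/def2-SVP gives a barrier, counted from the separated molecules, that is 4.2 kcal/mol higher, in electronic energy in the gas phase. Likewise, with B3LYP-D3(BJ)/def2-SVP as the reference, PBE0-D3(BJ)/def2-TZVP//B3LYP-D3(BJ)/def2-SVP gives a barrier, counted from the separated molecules, that is 4.4 kcal/mol higher, in electronic energy in the gas phase.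

Last, where the step leads. The separated sides show a -35.7 kcal/mol reaction energy at ωB97M-V/def2-TZVP//B3LYP-D3(BJ)/def2-SVP in the gas phase, in electronic energy, between the separate, relaxed molecules of the two sides. The blind forecast of -28.0 kcal/mol for the reaction energy in electronic energy between the separate, relaxed molecules of the two sides at ωB97M-V/def2-TZVP//B3LYP-D3(BJ)/def2-SVP in the gas phase came out 7.7 kcal/mol too high. The path has a -32.4 kcal/mol reaction energy at ωB97M-V/def2-TZVP//B3LYP-D3(BJ)/def2-SVP in the gas phase, in electronic energy, between the minima at the two ends of the path. The geometry level has a -28.5 kcal/mol reaction energy at B3LYP-D3(BJ)/def2-SVP in the gas phase, in electronic energy, between the minima at the two ends of the path.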